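`CCC[C:5](CCC)=[C:2]=O.C[C:1]#[CH:3]`

Two unbranched propyl groups sit on C5 of the ketene, a methyl group sits on C1 of the alkyne, and a single hydrogen sits on C3: `CCC[C:5](CCC)=[C:2]=O.C[C:1]#[CH:3]>>CCC[C:5]1(CCC)[C:2](=O)[C:1](C)=[CH:3]1`. The step drawn here, read from left to right, is a [2+2] cycloaddition of a ketene with an alkyne to a cyclobutenone.

In the ketene, C5 carries the two propyl groups and a double bond to C2, and C2 carries that same double bond and a second one to oxygen. Neither C5 nor C2 bears a hydrogen, and C2 bears no carbon group of its own. The alkyne has three carbons: a triple bond joins C1 and C3, the methyl group stands on C1, and C3 is the terminal end of the chain.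

Each molecule brings two different reacting carbons. The ketene offers C5, with its propyl groups, and C2, with its oxygen. The alkyne offers C1, with its methyl group, and C3, with its hydrogen. As drawn, the pairing is C5 with C3 and C2 with C1.

Two bonds form. C5-C3 forms between the carbon with the two propyl groups and the carbon with the hydrogen. C2-C1 forms between the carbon with the oxygen and the carbon with the methyl group. No bond breaks outright, and two bonds change order: C5-C2 drops to a single bond, and C1-C3 drops to a double bond. All atoms of both molecules end up in the one product, with no by-product to remove.

What is new in the product is a four-membered ring of C5, C2, C1 and C3. C5 now bears four carbon neighbours, C2 is a ring ketone carbon, and C1 and C3 are the two ends of a ring double bond, with the methyl group on C1 and the hydrogen on C3.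

B3LYP-D3(BJ)/def2-SVP for energies, geometries and harmonic frequencies alike, ideal gases at 298.15 K and 1 atm each; in this class two molecules meet at the saddle point, and barriers count from the separated molecules. From electronic to Gibbs free energy a barrier adds three changes: zero-point energy, thermal enthalpy, and entropy times minus the temperature. The barrier goes from 24.8 kcal/mol in electronic energy to 36.5 kcal/mol in free energy: by +11.7 kcal/mol. Two molecules become one unit at the saddle point, so free motion turns into vibration: the entropy term alone comes to +11.9 kcal/mol. Over 70 counted reactions of the class: a median of +11.9 kcal/mol, +10.2 kcal/mol to +13.6 kcal/mol for four in five; here it lies inside that range. Among these reactions a correction of +11.9 kcal/mol brought the electronic barrier to the one in free energy, within a margin of 1.7 kcal/mol, in at least four cases in five. Here: 24.8 kcal/mol plus 11.9 kcal/mol makes 36.7 kcal/mol, against 36.5 kcal/mol computed: 0.2 kcal/mol apart, inside the margin.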